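`c1ccc(C[C@H:9]2[CH:8]=[CH:1][CH2:4]2)cc1>>c1ccc(C/[CH:9]=[CH:8]/[CH:1]=[CH2:4])cc1`

`NC(=O)[C@@H:9]1[CH:8]=[CH:1][CH2:4]1>>NC(=O)/[CH:9]=[CH:8]/[CH:1]=[CH2:4]`

Read from left to right, both reactions drawn here are of one class: each is an electrocyclic ring opening of a cyclobutene.

Same in both: the reactant is a four-membered carbon ring with one double bond and one substituent. Going round the ring, the atoms are C9, C8, C1, C4. C8 and C1 carry the ring double bond, C4 is the ring's methylene carbon, and C9 carries the substituent and one hydrogen. In the benzyl member and the carbamoyl member alike, C9-C4 breaks. No bond forms between atoms that were unbonded. C9-C8 rises to a double bond, C1-C4 rises to a double bond, and C8-C1 drops to a single bond. The ring is gone, leaving the open chain C9, C8, C1, C4, with C4 as a methylene end.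

The one thing changed is the group on C9. The benzyl member has a methylene carbon there, joined to a phenyl ring. The carbamoyl member has a carbonyl carbon there, bearing an oxygen and an amino group. In both, the group sits directly on C9, an atom that loses a bond in the opening. Products: the benzyl member gives a diene whose C9 end carries the benzyl group, and the carbamoyl member gives a diene whose C9 end carries the carbamoyl group, making that product a primary amide.

No structure is optimised anew for the other kind of energy: geometries and harmonic frequencies are those of B3LYP-D3(BJ)/def2-SVP; the zero of both barriers is the reactant at its lowest located minimum; at 1.0 kcal/mol or less a gap counts as too close to call; the barriers are given at B3LYP-D3(BJ)/def2-SVP, in the gas phase, all of them; 298.15 K and 1 atm, ideal gas, are the conditions of the free energies.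

In electronic energy the calculation gives 33.4 kcal/mol for the benzyl member and 31.7 kcal/mol for the carbamoyl member: the carbamoyl member has the lower barrier, by 1.7 kcal/mol.

The barriers in free energy are 31.1 kcal/mol for the benzyl member and 29.6 kcal/mol for the carbamoyl member; between the two lies a gap of 1.5 kcal/mol, the carbamoyl member being the lower.

The benzyl member's barrier moves by -2.3 kcal/mol from electronic energy to free energy, the carbamoyl member's by -2.1 kcal/mol; taken as the carbamoyl member's barrier less the benzyl member's, the gap is -1.7 kcal/mol in electronic energy and -1.5 kcal/mol in free energy, a move of 0.2 kcal/mol.

Among 177 counted pairs that 120 reactions of the class form, barriers move by 1.7 kcal/mol in the median, gaps by 0.4 kcal/mol, each taken without its sign; in eight of ten pairs the gap moves by 0.7 kcal/mol at most; 110 of the pairs have a gap that is called in electronic energy: in free energy the order is kept in 100 of these, turned round in none and too close to call in 10; this pair is among those counted.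

Should a further pair of this class come up, the gap in electronic energy carries over to free energy as it is, within 0.7 kcal/mol in eight cases of ten; a single barrier is another matter: its median move, 1.7 kcal/mol, is at least twice the gap's, 0.4 kcal/mol; none of these numbers says how accurate the harmonic treatment is.

This pair's own move of the gap, 0.2 kcal/mol, lies within the 0.7 kcal/mol that covers eight cases of ten; the pair's order holds: the carbamoyl member has the lower barrier in electronic energy and in free energy.

How often such an estimate holds was counted on some computed cases of the class; for further cases it may hold less often.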